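The groups beside the reacting atoms can be read from the drawing: `Cc1ccc([N:1]=[N+:3]=[N-:7])cc1.C[C:5]#[C:2]Br>>Cc1ccc(-[n:1]2[n:3][n:7][c:2](Br)[c:5]2C)cc1`. N1 is the azide nitrogen bonded to an aromatic ring, and that ring carries a methyl group para to the azide. N3 is the central azide nitrogen and N7 the terminal one. On the alkyne, C5 bears a methyl group and C2 bears a bromine atom. N1-C5 and N7-C2 are the new bonds. The product is drawn with a five-membered ring.

The step drawn here, read from left to right, is a 1,3-dipolar cycloaddition of an azide to an alkyne.

The forecaster reasoned that conjugation with the aryl ring would make the azide a little less reactive. It reasoned that the methyl group on C5 would cost some energy in the approach of N1. The forecaster expected the bromine on C2 to polarize the triple bond and to help N7 engage C2. It thought that the two forming bonds would be electronically complementary. The forecaster judged that trading weak pi bonds for strong sigma bonds should release much energy, and that the new aromatic ring would add to it.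

How high the saddle point stands depends on what is counted. Unless something else is named, an energy here is an electronic energy at ωB97M-V/def2-TZVP on geometries from B3LYP-D3(BJ)/def2-SVP in the gas phase and a barrier is counted from the separated molecules. The calculation arrives at a barrier that comes to 21.3 kcal/mol above the separated molecules, in electronic energy at ωB97M-V/def2-TZVP//B3LYP-D3(BJ)/def2-SVP in the gas phase. The blind forecast of 26.0 kcal/mol for the barrier in electronic energy above the separated molecules at ωB97M-V/def2-TZVP//B3LYP-D3(BJ)/def2-SVP in the gas phase came out 4.7 kcal/mol too high.

Zero-point energy enters next and yields a barrier that comes to 21.9 kcal/mol above the separated molecules, in electronic energy with zero-point energy at ωB97M-V/def2-TZVP//B3LYP-D3(BJ)/def2-SVP in the gas phase. Enthalpy brings a barrier that comes to 21.6 kcal/mol above the separated molecules, in enthalpy at ωB97M-V/def2-TZVP//B3LYP-D3(BJ)/def2-SVP in the gas phase. Free energy comes next, as a barrier that comes to 32.5 kcal/mol above the separated molecules, in free energy (harmonic, 1 atm) at ωB97M-V/def2-TZVP//B3LYP-D3(BJ)/def2-SVP in the gas phase.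

The treatment of low modes after Grimme places each vibration's entropy between that of a harmonic oscillator and that of a free rotor, closer to the rotor the softer the vibration, while zero-point energy and enthalpy stay harmonic. Under that treatment the calculation reaches a barrier that comes to 34.0 kcal/mol above the separated molecules, in free energy (low modes after Grimme, 1 atm) at ωB97M-V/def2-TZVP//B3LYP-D3(BJ)/def2-SVP in the gas phase.

The standard state is the remaining choice. With harmonic modes, a change of standard state leaves a barrier that comes to 30.6 kcal/mol above the separated molecules, in free energy (harmonic, 1 M) at ωB97M-V/def2-TZVP//B3LYP-D3(BJ)/def2-SVP in the gas phase. With low modes after Grimme, the same change leaves a barrier that comes to 32.1 kcal/mol above the separated molecules, in free energy (low modes after Grimme, 1 M) at ωB97M-V/def2-TZVP//B3LYP-D3(BJ)/def2-SVP in the gas phase.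

Now the end of the path. The step delivers a -69.8 kcal/mol reaction energy between the minima at the two ends of the path, in electronic energy at ωB97M-V/def2-TZVP//B3LYP-D3(BJ)/def2-SVP in the gas phase. The same minima show a -66.3 kcal/mol reaction energy between the minima at the two ends of the path, in electronic energy at B3LYP-D3(BJ)/def2-SVP in the gas phase. The separated species show a -74.9 kcal/mol reaction energy between the separate, relaxed molecules of the two sides, in electronic energy at ωB97M-V/def2-TZVP//B3LYP-D3(BJ)/def2-SVP in the gas phase. The blind forecast of -57.0 kcal/mol for the reaction energy in electronic energy between the separate, relaxed molecules of the two sides at ωB97M-V/def2-TZVP//B3LYP-D3(BJ)/def2-SVP in the gas phase came out 17.9 kcal/mol too high.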